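Notes to self on the cycloaddition of `[CH:2]#[N+:9][NH-:1]` with `C=CC[CH:3]=[CH2:7]`, giving `C=CC[C@@H:3]1[NH:1][N:9]=[CH:2][CH2:7]1`.

Start with what sits where. In the three-atom partner, C2 is a terminal carbon carrying one hydrogen, drawn with a triple bond to N9. N9 carries the formal positive charge and is bonded on its other side to N1, which has one hydrogen and the formal negative charge. The other partner has two terminal alkene groups joined through one methylene group. Only one alkene reacts: C7 is its unsubstituted methylene end, and C3 is the inner carbon, the one attached to the bridging methylene. The second alkene is carried along unchanged as an allyl group on C3.

Bonds, read off the drawings. C2-C7 forms and N1-C3 forms, so a five-membered ring closes with the atoms in the order C3, N1, N9, C2, C7. C2-N9 drops to a double bond. C7-C3 drops to a single bond. C3 becomes a stereocentre, bearing the allyl group, one hydrogen, N1 and C7. The reacting atoms at the transition state make a ring of five atoms.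

Questions to carry along the path. How many stages does the path have? Where on it does the transition state lie? How high is the barrier? How long are the two new bonds at a point on the climb, and how long near the product end?

Two conventions to fix, as everything below depends on them: by bond order is meant the Wiberg bond order in the IAO basis. And for energies, barriers are counted from the complex of the two partners; unless something else is named they are given in electronic energy, in the gas phase, at B3LYP-D3(BJ)/def2-SVP.

On the number of stages, the path has a single stage.

Now a point on the climb; the things to look at are the two gaps between the partners, carbon to carbon and nitrogen to carbon, and the energy. 26% into the stretch of the path in which the bonds change, the electronic energy at B3LYP-D3(BJ)/def2-SVP in the gas phase stands at 7.6 kcal/mol above the complex of the two partners; C2-C7 is 2.41 Å long (bond order 0.18), N1-C3 is 2.53 Å long (0.15).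

Next question: where is the top? In the calculation, the transition state lies at 33% of the stretch of the path in which the bonds change. Stated as a verdict, judged by how far the bond changes have come, the transition state is early.

The height of that top comes out as a barrier in electronic energy above the complex of the two partners at B3LYP-D3(BJ)/def2-SVP in the gas phase that comes to 8.1 kcal/mol. A single-point energy on the same geometries gives a barrier in electronic energy above the complex of the two partners at ωB97M-V/def2-TZVP//B3LYP-D3(BJ)/def2-SVP in the gas phase that comes to 10.7 kcal/mol.

For each new bond there is also a midpoint of its change. For the carbon-carbon one, C2-C7 is half changed at 48% of the stretch of the path in which the bonds change. For the nitrogen-carbon one, N1-C3 is half changed at 56% of that stretch.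

Finally the product end of the path. Look again at the same two distances, now ring bonds, and at where the energy stands relative to the starting complex. 96% into the stretch of the path in which the bonds change, the electronic energy at B3LYP-D3(BJ)/def2-SVP in the gas phase stands at 45.5 kcal/mol below the complex of the two partners; C2-C7 is 1.54 Å long (bond order 0.99), N1-C3 is 1.75 Å long (0.87).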